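`CC(C)C[C:5]([N:1](C)[CH2:8][CH:3]=[CH2:4])=[CH2:7]`

Two bonds carry this step: C7-C4 forms and N1-C8 breaks. In the reactant `CC(C)C[C:5]([N:1](C)[CH2:8][CH:3]=[CH2:4])=[CH2:7]` the nitrogen N1 bears a methyl group, the allyl chain C8, C3, C4 and the vinylic carbon C5, whose terminal methylene is C7; an isobutyl group completes the substitution at C5. In the product `CC(C)C/[C:5](=[N:1]\C)[CH2:7][CH2:4][CH:3]=[CH2:8]` the allyl unit is attached through C4 to C7, and N1 keeps only its methyl group and C5. The four remaining bonds of the reacting set change their drawn order in the same step. C5-N1 rises to a double bond, and C8-C3 rises to a double bond. C7-C5 drops to a single bond, and C3-C4 drops to a single bond. The whole change reads `CC(C)C[C:5]([N:1](C)[CH2:8][CH:3]=[CH2:4])=[CH2:7]>>CC(C)C/[C:5](=[N:1]\C)[CH2:7][CH2:4][CH:3]=[CH2:8]`.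

At the saddle point the reacting atoms N1, C8, C3, C4, C7 and C5 form a ring of six atoms, and the located structure is a boat. This saddle point and the minima on both sides of it were optimised at B3LYP-D3(BJ)/def2-SVP in the gas phase. Every other level discussed below enters as a single point on those optimised structures. What is examined is therefore one case only: these four levels and this boat saddle point.

Two questions are open. How high is the barrier when each of the other levels evaluates these structures? How is the reaction energy placed by the same four levels? As to the convention, energies are given in electronic energy at B3LYP-D3(BJ)/def2-SVP in the gas phase, unless something else is named, and a barrier is counted from the reactant at its lowest located minimum.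

For the barriers, with the saddle point and the minima on both sides kept as optimised at B3LYP-D3(BJ)/def2-SVP, the barrier in electronic energy above the reactant at its lowest located minimum in the gas phase comes to 39.2 kcal/mol at B3LYP-D3(BJ)/def2-SVP, 38.5 kcal/mol at B3LYP/6-31G(d), 39.9 kcal/mol at PBE0-D3(BJ)/def2-TZVP and 45.6 kcal/mol at ωB97X-D/def2-SVP.

The reaction energies are treated separately. The geometry's own level yields a reaction energy of -6.2 kcal/mol in electronic energy between the separate, relaxed molecules of the two sides at B3LYP-D3(BJ)/def2-SVP in the gas phase. The next level in the series returns a reaction energy of -10.1 kcal/mol in electronic energy between the separate, relaxed molecules of the two sides at B3LYP/6-31G(d)//B3LYP-D3(BJ)/def2-SVP in the gas phase. Then comes a reaction energy of -7.4 kcal/mol in electronic energy between the separate, relaxed molecules of the two sides at PBE0-D3(BJ)/def2-TZVP//B3LYP-D3(BJ)/def2-SVP in the gas phase. The fourth evaluation provides a reaction energy of -6.8 kcal/mol in electronic energy between the separate, relaxed molecules of the two sides at ωB97X-D/def2-SVP//B3LYP-D3(BJ)/def2-SVP in the gas phase.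

There remain the shifts of the barrier against the level of the geometry, taken in the same order of levels. Set against B3LYP-D3(BJ)/def2-SVP, B3LYP/6-31G(d)//B3LYP-D3(BJ)/def2-SVP moves the barrier, counted from the reactant at its lowest located minimum, by 0.7 kcal/mol, which counts as about the same, both in electronic energy in the gas phase. Set against B3LYP-D3(BJ)/def2-SVP, PBE0-D3(BJ)/def2-TZVP//B3LYP-D3(BJ)/def2-SVP moves the barrier, counted from the reactant at its lowest located minimum, by 0.7 kcal/mol, which counts as about the same, both in electronic energy in the gas phase. Finally, set against B3LYP-D3(BJ)/def2-SVP, ωB97X-D/def2-SVP//B3LYP-D3(BJ)/def2-SVP raises the barrier, counted from the reactant at its lowest located minimum, by 6.4 kcal/mol, both in electronic energy in the gas phase.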